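On the left of `CC(C)CCC[S@H+:5][SiH2-:9]>>CC(C)CCC[S:5][SiH3:9]`, sulfur S5 carries a saturated alkyl chain, the hydrogen H5 and the silicon atom Si9, and Si9 carries two further hydrogens. As drawn, from left to right, this step is a shift of a hydrogen from sulfur to silicon in the Lewis adduct of a silylene with a single thiol molecule, the second half of the insertion into the S-H bond, computed in the gas phase. The chain on S5 runs through three methylene groups to an isopropyl end. In the reactant `CC(C)CCC[SH+:5][SiH2-:9]`, S5 bears a formal positive charge and Si9 a formal negative charge. Two bonds change as drawn: the S5-H5 bond breaks, and the Si9-H5 bond forms in the same step. In the product `CC(C)CCC[S:5][SiH3:9]`, Si9 bears three hydrogens and has four bonds, S5 has two bonds and no hydrogen, and neither atom carries a formal charge. Gas phase, electronic energies, barriers from the reactant at its lowest located minimum; the geometries come from B3LYP-D3(BJ)/def2-SVP. +1.3 kcal/mol: by so much this step's barrier moves from B3LYP-D3(BJ)/def2-SVP, 15.8 kcal/mol, to B3LYP-D3(BJ)/def2-TZVP, 17.1 kcal/mol. In its class 141 steps are computed alike, median move +1.1 kcal/mol; eight of ten are found in the span from +0.3 kcal/mol to +1.5 kcal/mol: this step lies inside that span. An estimate for a next step of the class computed alike: its barrier at B3LYP-D3(BJ)/def2-SVP and the class's median on top, 0.8 kcal/mol either way, for the barrier at B3LYP-D3(BJ)/def2-TZVP; eight of ten or more of the counted steps bear that out. With nothing added this step's barriers at B3LYP-D3(BJ)/def2-SVP and at B3LYP-D3(BJ)/def2-TZVP lie 1.3 kcal/mol apart; adding the median gives 16.9 kcal/mol and leaves 0.2 kcal/mol: within the allowance. This step is one of the 141 steps counted.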